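Let us put the step on the board: `CS[C:4](=[S:2])[O:5][C@@H:3](CC#N)[CH3:8]>>CS[C:4]([SH:2])=[O:5].N#CC[CH:3]=[CH2:8]`.

The step drawn here, read from left to right, is a Chugaev elimination.

The forecaster reasoned that the thione sulfur S2 would act as an internal base and reach for H8. Before we follow that thought, let us read the drawing. C4 carries S2 as a double bond, a methylthio group and O5. O5 is tied to C3, and C3 bears a cyanomethyl arm and the methyl carbon C8, which holds H8. Three bonds are drawn to change: H8-S2 forms, while H8-C8 and C3-O5 break. Along with them C8-C3 rises to a double bond, O5-C4 rises to a double bond and C4-S2 drops to a single bond.

Now back to the forecaster. The forecaster pictured one uneven motion in which H8 would pass from C8 to S2 as C3-O5 would break. The forecaster thought that positive charge on the secondary carbon C3 would help the step. It reasoned that the cyanomethyl group would slightly disfavour that charge. It also reasoned that sulfur would be a soft base and that the hydrogen transfer would be only weakly driven. The forecaster argued that the change from thione to carbonyl would supply a pull. The forecaster judged these features together and named one figure for the barrier. The forecaster expected C3-O5 to be stretched beyond a normal single bond, and it expected H8-C8 to be lengthened too. The forecaster concluded that the transition state would sit centrally along the path.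

Now we turn to the calculation. The level is B3LYP-D3(BJ)/def2-TZVP//B3LYP-D3(BJ)/def2-SVP in the gas phase and the energies are given in electronic energy, unless something else is named; a barrier is counted from the minimum at the reactant end of the path. The path has a single stage. For the overall change we have a reaction energy of 2.0 kcal/mol in electronic energy between the minima at the two ends of the path at B3LYP-D3(BJ)/def2-TZVP//B3LYP-D3(BJ)/def2-SVP in the gas phase. The climb comes out as a 32.2 kcal/mol barrier in electronic energy above the minimum at the reactant end of the path at B3LYP-D3(BJ)/def2-TZVP//B3LYP-D3(BJ)/def2-SVP in the gas phase. The blind forecast of 36.0 kcal/mol for the barrier in electronic energy above the minimum at the reactant end of the path at B3LYP-D3(BJ)/def2-TZVP//B3LYP-D3(BJ)/def2-SVP in the gas phase was 3.8 kcal/mol too high.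

Let us look at the geometry of the saddle point, where the reacting atoms form a ring of six atoms. On the carbon side of the migrating hydrogen, the optimised structure has an H8-C8 distance of 1.10 Å at the reactant end of the path and an H8-C8 distance of 1.25 Å at the transition state. The forecast of 1.35 Å for H8-C8 was 0.10 Å too long, which counts as a hit. The bond to the oxygen shows a C3-O5 distance of 1.45 Å at the reactant end of the path and a C3-O5 distance of 2.10 Å at the transition state. The forecast of 2.10 Å for C3-O5 was exactly right, which counts as a hit. On the sulfur side we find an H8-S2 distance of 1.80 Å and an H8-S2 distance of 1.35 Å at the product end of the path.

What does the motion across the top look like? The saddle point has a single imaginary frequency of 543i cm-1. H8-S2 makes up 50% of the stretching of the three forming and breaking bonds in the imaginary mode, H8-C8 makes up 35% of the stretching of the three forming and breaking bonds in the imaginary mode, and C3-O5 makes up 15% of the stretching of the three forming and breaking bonds in the imaginary mode.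

Next we count electrons in the bonds. Charges are IAO charges and bond orders are Wiberg bond orders in the IAO basis, at B3LYP-D3(BJ)/def2-SVP. The three drawn changes appear as a bond order of 0.33 for H8-S2 at the transition state, a bond order of 0.58 for H8-C8 and a bond order of 0.28 for C3-O5. Around the rest of the ring stand a bond order of 1.35 for C8-C3, a bond order of 1.50 for O5-C4 and a bond order of 1.30 for C4-S2. The oxygen O5 carries -0.31 e on O5 at the reactant end of the path and -0.44 e on O5 at the transition state.

How far has each bond come? H8-S2 stands at 34% of its change in bond order; H8-C8 stands at 39% of its change in bond order; C3-O5 stands at 68% of its change in bond order. On average the three forming and breaking bonds stand at 47% of their change in bond order. The blind forecast that the transition state would be central holds: the saddle point is central. This step's barrier is better taken from ωB97M-V/def2-TZVP, which on the same geometries gives 40.0 kcal/mol.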